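As drawn, a methyl group and a ketene bearing a pyridine ring stand at the two ends of the reacting chain in `C/[CH:2]=[CH:7]/[CH:1]=[CH:6]\[C:9](c1cccnc1)=[C:3]=O>>C[C@@H:2]1[CH:7]=[CH:1][CH:6]=[C:9](c2cccnc2)[C:3]1=O`. The step drawn here, read from left to right, is a six-electron ring closure of a dienylketene to a cyclohexa-2,4-dienone.

The reactant is a single open-chain molecule, with no second partner on either side of the arrow. Its chain runs from the methyl carbon through C2, C7, C1, C6 and C9 to C3, which carries the oxygen. C2 bears the methyl group and one hydrogen, and it is joined by a double bond to C7. C7 and C1 each carry one hydrogen and are linked by a single bond. C1 is joined by a double bond to C6, which also carries one hydrogen. Across the C6-C1 double bond, C7 and C9 are drawn cis; across the C7-C2 double bond, the methyl group and C1 are drawn trans. C9 carries no hydrogen: it holds the pyridine ring, attached through the ring carbon meta to the ring nitrogen, and a double bond to C3. C3 is the ketene carbon, with double bonds to C9 and to oxygen and no other substituent.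

The atoms that become bonded are C2 and C3: C3-C2 forms, and no bond breaks as drawn. Along the chain, C7-C2 drops to a single bond, C1-C7 rises to a double bond, C6-C1 drops to a single bond, C9-C6 rises to a double bond, and C3-C9 drops to a single bond. The carbon-oxygen double bond on C3 is drawn on both sides of the arrow. The product's new feature is a six-membered carbon ring closed by C3-C2, in which C3 is a ketone carbon and C2 a stereocentre bearing the methyl group and one hydrogen, with the pyridine ring on C9.

Counted from the reactant at its lowest located minimum; in this class one molecule passes through the saddle point; all at B3LYP-D3(BJ)/def2-SVP, geometries and harmonic frequencies too, as an ideal gas at 298.15 K and 1 atm. A Gibbs free energy of activation adds to the electronic barrier the changes in zero-point energy, thermal enthalpy and, times minus the temperature, entropy. A correction of +1.7 kcal/mol leads from 9.1 kcal/mol in electronic energy to 10.8 kcal/mol in free energy. By itself the entropy term is +2.6 kcal/mol: on one molecule's way to the saddle point, translation and nearly all rotation stay as they were. Four in five of 66 counted reactions of the class show a correction from +0.7 kcal/mol to +2.1 kcal/mol, median +1.3 kcal/mol; here it lies inside that range. What to try on a further reaction of the class: add 1.3 kcal/mol, allow a margin of 0.8 kcal/mol; at least four cases in five stayed inside that. This reaction's own sum, 10.4 kcal/mol, misses the computed 10.8 kcal/mol by 0.4 kcal/mol: inside the margin.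

How often such an estimate holds was counted on some computed cases of the class; for further cases it may hold less often.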